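Start with what you can read off the structures on the board. One molecule is `CC(=O)[C:7]#[N+:5][O-:1]`. C7 carries an acetyl group, whose carbonyl carbon is its direct neighbour, and C7 is joined to N5 by a triple bond. N5 bears a formal plus charge and holds O1, which bears a formal minus charge. The other molecule is `COC[C:8]#[N:3]`. Here C8 is joined to N3 by a triple bond, and its neighbour on the other side is a methylene carbon, bonded in turn to an ether oxygen that holds a methyl group. The groups to note are therefore an acetyl group on C7 and a methoxymethyl group on C8.

Now the step as drawn: `CC(=O)[C:7]#[N+:5][O-:1].COC[C:8]#[N:3]>>COC[c:8]1[o:1][n:5][c:7](C(C)=O)[n:3]1`. The step drawn here, read from left to right, is a 1,3-dipolar cycloaddition of a nitrile oxide to a nitrile.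

Read the connections in the product, `COC[c:8]1[n:3][c:7](C(C)=O)[n:5][o:1]1`. It has a ring of five atoms. Going round it you meet C8, O1, N5, C7 and N3, and then C8 again. Two bonds form: C7-N3 ties the carbon with the acetyl group to the nitrogen of the other molecule, and O1-C8 ties the oxygen to the carbon with the methoxymethyl group. C7 and N5, triple-bonded on the left of the arrow, are ring neighbours on the right, as are C8 and N3. Both groups stay where they were. That leaves two things open for you: where the transition state lies, and whether the two new bonds change together.

Now we walk along the path. The level is B3LYP-D3(BJ)/def2-SVP in the gas phase and the energies are given in electronic energy, unless something else is named; a barrier is counted from the complex of the two partners. Bond orders are Wiberg bond orders in the IAO basis and charges are IAO charges.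

Keep your eye on C7 and N3, and on O1 and C8. 2% into the stretch of the path in which the bonds change, the electronic energy at B3LYP-D3(BJ)/def2-SVP in the gas phase stands at 9.9 kcal/mol above the complex of the two partners; C7-N3 is 2.36 Å long (bond order 0.08), O1-C8 is 2.54 Å long (0.06).

How high is the pass on this path? The calculation finds a barrier of 15.7 kcal/mol in electronic energy above the complex of the two partners at B3LYP-D3(BJ)/def2-SVP in the gas phase. Right beside it stands a barrier of 18.2 kcal/mol in electronic energy above the complex of the two partners at ωB97M-V/def2-TZVP//B3LYP-D3(BJ)/def2-SVP in the gas phase.

Where does the transition state lie? The transition state comes at 31% of the stretch of the path in which the bonds change. Judged by how far the bond changes have come at the transition state, 22% on average (under 40% early, over 60% late), the transition state is early; the per cent of the stretch says where it lies on the way, which is another measure.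

Now for the two new bonds. Do C7-N3 and O1-C8 change together, or one after the other? Along the path O1-C8 lags behind C7-N3. C7-N3 is half changed at 47% of the stretch of the path in which the bonds change, and O1-C8 is half changed at 68% of that stretch. Along the path the bonds change in one stage.

Return to C7 and N3, and to O1 and C8. 98% into the stretch of the path in which the bonds change, the electronic energy at B3LYP-D3(BJ)/def2-SVP in the gas phase stands at 33.7 kcal/mol below the complex of the two partners; C7-N3 is 1.41 Å long (bond order 1.17), O1-C8 is 1.45 Å long (1.04). The point at 98% of that stretch is not the path's end: its energy stands 10.6 kcal/mol above the minimum at the product end of the path. The calculation gives a -44.3 kcal/mol reaction energy in electronic energy between the minima at the two ends of the path at B3LYP-D3(BJ)/def2-SVP in the gas phase.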